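At the reactant end of the path stands a single five-membered ring ketone, and this discussion of the case starts from its atoms. The step is drawn as `O=[N+]([O-])c1cccc([C:9]2=[C:5](Cl)[CH2:2][C:4](=[O:8])[CH2:3]2)c1>>[O+:8]#[C-:4].O=[N+]([O-])c1cccc([C:9]([C:5](Cl)=[CH2:2])=[CH2:3])c1`. Reading the ketone around its ring gives C4, the carbonyl carbon with O8 on it, then the methylene carbon C2, then C5, which bears the chlorine, then C9, which bears the nitro-substituted benzene ring, then the methylene carbon C3, which closes the ring back to C4. C5 and C9 share the ring double bond, and the two methylene carbons keep them apart from C4.

The step drawn here, read from left to right, is a cheletropic loss of carbon monoxide from a cyclic ketone to a diene.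

Two bonds break, C2-C4 and C3-C4, and both of them end at C4, so C4 departs with O8 as one two-atom molecule. The remaining four carbons, C2, C5, C9 and C3, form an open chain. In that chain C2-C5 rises to a double bond, C9-C3 rises to a double bond, and C5-C9 drops to a single bond. The link between C4 and O8 is drawn double in the ketone and triple in carbon monoxide. The chlorine stays on C5, the benzene ring stays on C9, and the nitro group takes no part in any drawn change.

The energy of this path and its course are matters for the calculation. As a convention, barriers are counted from the minimum at the reactant end of the path; unless something else is named they are given in electronic energy, in the gas phase, at B3LYP-D3(BJ)/def2-SVP. For the bonds, by bond order is meant the Wiberg bond order in the IAO basis.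

The bonds to look at are the two at C4, C2-C4 and C3-C4. 3% into the stretch of the path in which the bonds change, the electronic energy at B3LYP-D3(BJ)/def2-SVP in the gas phase stands at 20.2 kcal/mol above the minimum at the reactant end of the path; C2-C4 is 1.62 Å long (bond order 0.89), C3-C4 is 1.57 Å long (0.92).

Where does the transition state lie? The transition state comes at 52% of the stretch of the path in which the bonds change. How far have the bond changes come at that point? Judged by how far the bond changes have come at the transition state, 58% on average (under 40% early, over 60% late), the transition state is central; the per cent of the stretch says where it lies on the way, which is another measure. How high does the path reach there? The calculation finds a barrier in electronic energy above the minimum at the reactant end of the path at B3LYP-D3(BJ)/def2-SVP in the gas phase that comes to 56.2 kcal/mol. Beside it stands a barrier in electronic energy above the minimum at the reactant end of the path at ωB97M-V/def2-TZVP//B3LYP-D3(BJ)/def2-SVP in the gas phase that comes to 56.9 kcal/mol. What are C2-C4 and C3-C4 like at the transition state? 52% into the stretch of the path in which the bonds change, the electronic energy at B3LYP-D3(BJ)/def2-SVP in the gas phase stands at 56.2 kcal/mol above the minimum at the reactant end of the path; C2-C4 is 2.16 Å long (bond order 0.39), C3-C4 is 2.09 Å long (0.43).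

The path has a single stage. Beyond the saddle point, the atoms to look at are still C2, C3 and C4. 99% into the stretch of the path in which the bonds change, the electronic energy at B3LYP-D3(BJ)/def2-SVP in the gas phase stands at 39.5 kcal/mol above the minimum at the reactant end of the path; C2-C4 is 2.70 Å long (bond order 0.05), C3-C4 is 2.66 Å long (0.06). At 99% of that stretch the path is not yet at its end: the energy there lies 10.0 kcal/mol above the minimum at the product end of the path. Next comes a reaction energy of 29.5 kcal/mol in electronic energy between the minima at the two ends of the path at B3LYP-D3(BJ)/def2-SVP in the gas phase. This step's reaction energy is better taken from ωB97M-V/def2-TZVP, which on the same geometries gives +24.1 kcal/mol.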